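The question is which bonds change in this step, and what margin to keep on the computed barrier of a further step of its class.

In `COC(=O)[C:8]1=[CH:6][C@H:2]2[C@@H](C(N)=O)C[C@@H:3]1[O:4][C:5]2=O>>COC(=O)[C:8]1=[CH:3]C[C@H](C(N)=O)[CH:2]=[CH:6]1.O=[C:5]=[O:4]` the methyl ester group sits on C8, the carbonyl carbon C5 sits on C2, the ring oxygen O4 sits on C3, and a carbon bearing the amide group stands next to C2. As drawn, from left to right, this step is a retro-Diels-Alder loss of carbon dioxide from the bicyclic adduct of a 2-pyrone and an alkene.

The reactant has C2 and C3 as its bridgeheads, and three bridges of two atoms each run between them: C6 with C8, C5 with O4, and the amide-bearing carbon with a methylene carbon that is bonded to C3. C8 carries no hydrogen, while C2, C3 and C6 carry one each. Two bonds break: C2-C5 breaks at one bridgehead and C3-O4 breaks at the other. O4-C5 rises to a double bond, and C5, O4 and the carbonyl oxygen on C5 make up the carbon dioxide. In the remaining ring, C2-C6 rises to a double bond, C8-C3 rises to a double bond, and C6-C8 drops to a single bond. The other product, `COC(=O)[C:8]1=[CH:3]C[C@H](C(N)=O)[CH:2]=[CH:6]1`, is a six-membered carbon ring whose two double bonds are joined through C6-C8.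

A barrier is counted from the reactant at its lowest located minimum; every structure stays as optimised in the gas phase; a solvent model changes the energy alone; barriers are told in electronic energy, at B3LYP-D3(BJ)/def2-SVP. In a conductor-like polarizable continuum model of acetonitrile this step's barrier is 30.2 kcal/mol; in the SMD (solvation model based on density) continuum model of acetonitrile it is 30.3 kcal/mol: the change of model shifts the barrier by +0.1 kcal/mol. Among the steps counted for the class, 400 in all, a median shift of +0.3 kcal/mol is found, and a span of +0.1 kcal/mol to +0.4 kcal/mol for eight of ten; this step is one of the counted; it lies at the lower edge of that span. Where a further step of this class comes in, the barrier in the conductor-like model of acetonitrile plus 0.3 kcal/mol serves as the estimate of the one in the SMD model of acetonitrile; the margin on that is 0.2 kcal/mol, the farthest that the span runs from its median; the margin is as wide as the shift scatters in the class and says nothing of a model's accuracy; more than half of the median shift is margin here (0.2 kcal/mol of 0.3 kcal/mol): the direction carries to a further step, the size much less so. This step's barrier by the rule is 30.2 kcal/mol plus 0.3 kcal/mol, which is 30.5 kcal/mol, and the calculation in the SMD model of acetonitrile has 30.3 kcal/mol; the gap, 0.2 kcal/mol, lies inside the margin; had nothing been added, only 0.1 kcal/mol would lie between the two: this step is served better without the rule.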